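What sits on and beside the reacting atoms in `CC(=O)O[C:1]1=[CH:2][CH2:4]S[CH2:5]1>>CC(=O)O[c:1]1[cH:2][cH:4]s[cH:5]1.[H][H]`? The ring of the reactant has five members: C1, C2, C4, the sulfur atom and C5. C4 carries H4 and C5 carries H5, and both of these carbons are bonded to the sulfur atom. C1 bears the ester group through its oxygen atom and stands next to C5, while C2 stands next to C4.

The step drawn here, read from left to right, is a loss of dihydrogen from a five-membered ring (a 1,4-elimination across the ring).

As drawn, H4-C4 and C5-H5 break, H4-H5 forms, and the ring that remains is a thiophene.

What should such a step cost? The forecaster reasoned that H4 and H5 would have to pair up across a long gap over the sulfur atom. It expected the reach to dominate the barrier. And what of the far side of the step? The forecaster expected the new thiophene ring to give only a limited driving force. It reasoned that two strong bonds to hydrogen would be traded for H4-H5 and one weaker pi bond. It concluded that the products would lie above the reactant.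

What exactly is being counted? The level is ωB97M-V/def2-TZVP//B3LYP-D3(BJ)/def2-SVP in the gas phase and the energies are given in electronic energy, unless something else is named; a barrier is counted from the reactant at its lowest located minimum.

How high is the saddle point, then? The calculation finds a 64.8 kcal/mol barrier in electronic energy above the reactant at its lowest located minimum at ωB97M-V/def2-TZVP//B3LYP-D3(BJ)/def2-SVP in the gas phase. The blind forecast of 60.0 kcal/mol for the barrier in electronic energy above the reactant at its lowest located minimum at ωB97M-V/def2-TZVP//B3LYP-D3(BJ)/def2-SVP in the gas phase came out 4.8 kcal/mol too low.

Is a bare electronic energy enough to quote? The next kind of energy brings a 60.1 kcal/mol barrier in electronic energy with zero-point energy above the reactant at its lowest located minimum at ωB97M-V/def2-TZVP//B3LYP-D3(BJ)/def2-SVP in the gas phase. Read as a shift, going from electronic energy to electronic energy with zero-point energy at B3LYP-D3(BJ)/def2-SVP in the gas phase lowers the barrier, counted from the reactant at its lowest located minimum, by 4.7 kcal/mol. Next in line stands a 59.5 kcal/mol barrier in enthalpy above the reactant at its lowest located minimum at ωB97M-V/def2-TZVP//B3LYP-D3(BJ)/def2-SVP in the gas phase.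

What does a free energy say? The harmonic treatment gives a 60.9 kcal/mol barrier in free energy (harmonic, 1 atm) above the reactant at its lowest located minimum at ωB97M-V/def2-TZVP//B3LYP-D3(BJ)/def2-SVP in the gas phase. Read as a shift, going from electronic energy to free energy (harmonic, 1 atm) at B3LYP-D3(BJ)/def2-SVP in the gas phase lowers the barrier, counted from the reactant at its lowest located minimum, by 3.9 kcal/mol. And the low modes? Their treatment gives a 60.7 kcal/mol barrier in free energy (low modes after Grimme, 1 atm) above the reactant at its lowest located minimum at ωB97M-V/def2-TZVP//B3LYP-D3(BJ)/def2-SVP in the gas phase.

One more choice remains to be examined. The standard state of a free energy for a dissolved species is the reference concentration at which that species is counted. With that change of reference, the harmonic treatment gives a 60.9 kcal/mol barrier in free energy (harmonic, 1 M) above the reactant at its lowest located minimum at ωB97M-V/def2-TZVP//B3LYP-D3(BJ)/def2-SVP in the gas phase. The treatment of the low modes then gives a 60.7 kcal/mol barrier in free energy (low modes after Grimme, 1 M) above the reactant at its lowest located minimum at ωB97M-V/def2-TZVP//B3LYP-D3(BJ)/def2-SVP in the gas phase.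

Where does the count start? One zero is the reactant at its lowest located minimum, and the other is the minimum at the reactant end of the path. From that second zero, the climb comes out as a 64.8 kcal/mol barrier in electronic energy above the minimum at the reactant end of the path at ωB97M-V/def2-TZVP//B3LYP-D3(BJ)/def2-SVP in the gas phase.

Where does the step lead?
The path shows a reaction energy in electronic energy between the minima at the two ends of the path at ωB97M-V/def2-TZVP//B3LYP-D3(BJ)/def2-SVP in the gas phase that comes to 17.4 kcal/mol. The same two ends show a reaction energy in electronic energy between the minima at the two ends of the path at B3LYP-D3(BJ)/def2-SVP in the gas phase that comes to 16.8 kcal/mol. The separate molecules show a reaction energy in electronic energy between the separate, relaxed molecules of the two sides at ωB97M-V/def2-TZVP//B3LYP-D3(BJ)/def2-SVP in the gas phase that comes to 18.5 kcal/mol. The blind forecast of 10.0 kcal/mol for the reaction energy in electronic energy between the separate, relaxed molecules of the two sides at ωB97M-V/def2-TZVP//B3LYP-D3(BJ)/def2-SVP in the gas phase came out 8.5 kcal/mol too low.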